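`C/[CH:5]=[CH:1]/[CH2:3][CH2:7]/[CH:6]=[CH:4]/C(N)=O>>C[C@@H:5]([CH:1]=[CH2:3])[C@@H:4](C(N)=O)[CH:6]=[CH2:7]`

`COC(OC)/[CH:4]=[CH:6]/[CH2:7][CH2:3]/[CH:1]=[CH:5]/C>>COC(OC)[C@@H:4]([C@H:5](C)[CH:1]=[CH2:3])[CH:6]=[CH2:7]`

As drawn, from left to right, either reaction is a Cope rearrangement.

Both the carbamoyl member and the dimethoxymethyl member share one reacting frame. Each molecule is an open-chain diene in which six carbons run in the sequence C5, C1, C3, C7, C6, C4: the double bond C5-C1, the two methylene carbons C3 and C7, and the double bond C6-C4. In both, C5 carries a methyl group, and the single bond C3-C7 links the two alkene units. The same bonds change in both reactions. The new bond C5-C4 forms between the outer alkene carbons, and C3-C7 breaks. C5-C1 drops to a single bond, C6-C4 drops to a single bond, C1-C3 rises to a double bond and C7-C6 rises to a double bond. One group differs: the carbamoyl member has a carbamoyl group on C4, and the dimethoxymethyl member has a dimethoxymethyl group there. This group is attached directly to a reacting atom, at one end of the new bond. Each product is an open-chain diene with C5 and C4 adjacent: C5 holds the methyl group and a vinyl group ending in C3, and C4 holds the varied group and a vinyl group ending in C7.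

The zero of both barriers is the reactant at its lowest located minimum; no lower barrier is named where the two lie within 1.0 kcal/mol; the numbers compared are electronic energies in the gas phase; one set of geometries, from B3LYP-D3(BJ)/def2-SVP, serves both levels.

At B3LYP-D3(BJ)/def2-SVP, the carbamoyl member has a barrier of 32.1 kcal/mol and the dimethoxymethyl member one of 33.7 kcal/mol: the two lie 1.6 kcal/mol apart, and the carbamoyl member has the lower barrier.

At ωB97M-V/def2-TZVP one finds a barrier of 38.4 kcal/mol for the carbamoyl member and of 39.9 kcal/mol for the dimethoxymethyl member, a gap of 1.5 kcal/mol with the carbamoyl member as the lower.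

With the change of level the carbamoyl member's barrier moves by +6.3 kcal/mol and the dimethoxymethyl member's by +6.2 kcal/mol: the gap (the dimethoxymethyl member's barrier less the carbamoyl member's) goes from +1.6 kcal/mol to +1.5 kcal/mol and so moves by 0.1 kcal/mol.

Across 249 counted pairs of 192 reactions in this class, the sizes of the moves have these medians: 7.7 kcal/mol for a barrier, 0.7 kcal/mol for a gap; for eight of ten gaps the move is 1.4 kcal/mol or less; among the 150 pairs with a called gap at B3LYP-D3(BJ)/def2-SVP the order is the same at ωB97M-V/def2-TZVP for 126, the other way round for none and too close to call for 24; the count holds this pair too.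

With a further pair of the class in view, carry the gap over from B3LYP-D3(BJ)/def2-SVP to ωB97M-V/def2-TZVP unchanged and allow 1.4 kcal/mol, which covers eight cases of ten; a barrier by itself moves by 7.7 kcal/mol in the median, at least twice as far as a gap (0.7 kcal/mol); the 1.4 kcal/mol comes from the spread of the gaps' moves and holds nothing of the error of either level.

With 0.1 kcal/mol, the move of this pair's gap lies within the 1.4 kcal/mol that eight of ten keep; the order of the two holds, with the carbamoyl member the lower at B3LYP-D3(BJ)/def2-SVP as at ωB97M-V/def2-TZVP.

How often such an estimate holds was counted on some computed cases of the class; for further cases it may hold less often.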